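In `COC(OC)[C@@H:7]([C:1](C)=[O:5])[SiH:2](C)C>>COC(OC)/[CH:7]=[C:1](/C)[O:5][SiH:2](C)C`, Si2-O5 forms. Si2-C7 breaks in the same step. The step drawn here, read from left to right, is a 1,3-shift of a silyl group from carbon to oxygen. The reactant, `COC(OC)[C@@H:7]([C:1](C)=[O:5])[SiH:2](C)C`, is a ketone. Its carbonyl carbon C1 carries a methyl group, is joined to C7 by a single bond and holds O5 by a double bond. O5 has no other bond in this structure. C7 is a stereocentre with four different substituents: one hydrogen, the carbonyl carbon C1, the silicon atom Si2 and an acetal carbon that bears two methoxy groups and one hydrogen. Si2 carries one hydrogen and two methyl groups in addition to its bond to C7. The four reacting atoms thus form an open chain, Si2, C7, C1, O5, in which silicon and oxygen are not bonded to each other. The silicon atom leaves C7 and becomes attached to O5, the far end of this chain, with its hydrogen and both methyl groups still in place. In the product, `COC(/[CH:7]=[C:1](/C)[O:5][SiH:2](C)C)OC`, C7-C1 rises to a double bond, C1-O5 drops to a single bond, and O5 links C1 to Si2 through the new bond. C7 now bears one hydrogen and the acetal carbon and is no longer a stereocentre, while C1 bears the methyl group and O5. As drawn, the acetal carbon and O5 stand on the same side of the new double bond. The geometries come from B3LYP-D3(BJ)/def2-SVP; the barriers, electronic energies in the gas phase, count from the reactant at its lowest located minimum. At B3LYP-D3(BJ)/def2-SVP this step's barrier is 34.7 kcal/mol, at B3LYP-D3(BJ)/def2-TZVP 34.1 kcal/mol: a move by -0.6 kcal/mol. The class's own record, 118 steps computed alike: a median move of -1.6 kcal/mol, eight of ten from -2.1 kcal/mol to -1.2 kcal/mol: this step lies over the upper end of that span. Add the class's median to a barrier at B3LYP-D3(BJ)/def2-SVP: in eight of ten or more of these steps the sum lay within 0.5 kcal/mol of the barrier at B3LYP-D3(BJ)/def2-TZVP; on a next step of the class allow for as much. For this step the sum did not come within the allowance: 33.1 kcal/mol, 1.0 kcal/mol from its barrier at B3LYP-D3(BJ)/def2-TZVP; taken as it is, the barrier at B3LYP-D3(BJ)/def2-SVP misses that at B3LYP-D3(BJ)/def2-TZVP by 0.6 kcal/mol; this step is itself among the 118 steps counted.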